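The forecaster thought at once of an exchange of two groups between neighbouring saturated carbons. In `C[CH:9]([CH3:7])[C:8](N)(N)[O:5]N` the methyl carbon C7 is bonded to C9, and the aminoxy oxygen O5 is bonded to C8, which also bears two amino groups. In `C[C@@H:9]([O:5]N)[C:8](N)(N)[CH3:7]` the two have changed places. C8-C7 forms and C9-O5 forms, while C9-C7 breaks and C8-O5 breaks.

The forecaster reasoned that such a double shift should be costly, since two single bonds would be stretched at once with no pi system to compensate. It reasoned that the two amino groups on C8 could feed their lone pairs into the electron deficiency developing there as the oxygen departs. The oxygen was thought to bridge with some ease, since it has lone pairs that it could share with C9. The forecaster judged the methyl group to be the expensive part, since it would have to bridge with no such help. Weighing the one against the other, it expected a barrier above that of an ordinary single shift but below that of the worst purely hydrocarbon cases. For the geometry, the forecaster pictured the methyl carbon lying almost evenly between C8 and C9, so that the new bond to C8 should still be long. The bond from C8 to the oxygen was expected to be stretched, with the amino groups pushing the oxygen away. The forecaster argued that reactant and product are both saturated and alike in substitution, that the exchange should cost or release almost nothing, and that the transition state should therefore be central.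

In the optimised saddle point the reacting atoms form a ring of four atoms. The methyl carbon starts with C9-C7 at 1.53 Å at the reactant end of the path. Its two contacts in the ring are C9-C7 at 2.20 Å at the transition state and C8-C7 at 2.24 Å. On this forming bond, the forecast of 2.05 Å for C8-C7 was 0.19 Å too short. The oxygen begins with C8-O5 at 1.49 Å at the reactant end of the path, and the saddle point has C8-O5 at 2.46 Å at the transition state beside C9-O5 at 2.04 Å. The forecast of 1.95 Å for C8-O5 was 0.51 Å too short.

Lengths alone do not tell how much bonding remains; for what comes next, charges are IAO charges and bond orders are Wiberg bond orders in the IAO basis, at B3LYP-D3(BJ)/def2-SVP. Of the two breaking bonds, the bond order of C9-C7 at the transition state, 0.36, is larger than that of C8-O5, 0.04. For the two forming bonds, the bond order of C8-C7 at the transition state, 0.27, and that of C9-O5, 0.32, are about the same. The oxygen carries -0.39 e on O5 at the reactant end of the path and -0.59 e on O5 at the transition state. Across the ring, on average the four forming and breaking bonds stand at 55% of their change in bond order. As to the place of the saddle point on the path, the blind forecast that the transition state would be central holds: this is a central transition state.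

What remains is the height of the saddle point. For the energies, the level is M06-2X/def2-TZVP//B3LYP-D3(BJ)/def2-SVP in the gas phase and the energies are given in electronic energy, unless something else is named; a barrier is counted from the minimum at the reactant end of the path. The two ends of the path are separated by a reaction energy in electronic energy between the minima at the two ends of the path at M06-2X/def2-TZVP//B3LYP-D3(BJ)/def2-SVP in the gas phase that comes to 4.9 kcal/mol. At this level, the exchange is more uphill than the forecaster expected. The climb to the four-membered ring comes out as a barrier of 90.0 kcal/mol in electronic energy above the minimum at the reactant end of the path at M06-2X/def2-TZVP//B3LYP-D3(BJ)/def2-SVP in the gas phase. Set against this number, the blind forecast of 47.0 kcal/mol for the barrier in electronic energy above the minimum at the reactant end of the path at M06-2X/def2-TZVP//B3LYP-D3(BJ)/def2-SVP in the gas phase was 43.0 kcal/mol too low.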